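Here is the step, and I want you to read the groups at its reacting atoms: `[CH:8]#[N+:3][NH-:1].N#CC[N:7]=[CH2:5]>>N#CC[N:7]1[CH:8]=[N:3][NH:1][CH2:5]1`. As drawn, from left to right, this step is a 1,3-dipolar cycloaddition of a nitrile imine to an imine. What sits at those atoms? The nitrile imine `[CH:8]#[N+:3][NH-:1]` carries one hydrogen on C8 and one hydrogen on N1, with a formal positive charge on N3 and a formal negative charge on N1. The imine `[CH2:5]=[N:7]CC#N` has a methylene end at C5, and N7 bears a cyanomethyl group, which puts a cyano group one carbon away from N7. What do you find on the product side? You find one molecule, `N#CC[N:7]1[CH:8]=[N:3][NH:1][CH2:5]1`, with a five-membered ring made of N7, C8, N3, N1 and C5. Which bonds are new? C8-N7 forms, and N1-C5 forms. Which are gone? One of the three bonds between C8 and N3 is gone, leaving C8-N3 drawn double, and N7-C5 drops to a single bond. The formal charges on N3 and N1 are gone as well. The geometries, the harmonic frequencies and the energies all come from one level, B3LYP-D3(BJ)/def2-SVP in the gas phase; the two reaction energies told here are taken between the separate, relaxed molecules of the two sides, as the product side's energy less the reactant side's; throughout this class two molecules become one; 298.15 K, every species an ideal gas at 1 atm. This step's reaction energy: -58.8 kcal/mol in electronic energy, -40.3 kcal/mol in free energy; the correction is +18.5 kcal/mol. +13.7 kcal/mol is the entropy term by itself: two freely moving molecules have become one, which trades translation and rotation for vibration; the remaining +4.8 kcal/mol of the correction comes from zero-point energy and thermal enthalpy. Leaving the class aside and counting all 22,021 computed steps in which two molecules become one, none larger than 28 non-hydrogen atoms, the median of the corrections is +18.1 kcal/mol and four in five fall between +16.1 kcal/mol and +19.7 kcal/mol; for a similar step of a class not counted here: add 18.1 kcal/mol to its electronic reaction energy; margin 2.0 kcal/mol. That count is mostly of cycloadditions, though, and a whole class of any kind can lie outside its margin, often at about 15 kcal/mol. In this class by itself 49 steps are counted: a median correction of +19.2 kcal/mol, with four in five from +18.1 kcal/mol to +20.5 kcal/mol; the step told here stands inside that range. To estimate the reaction energy in free energy of a further step of this class, add 19.2 kcal/mol to its electronic reaction energy and allow 1.3 kcal/mol (how far that range reaches from its median); such a margin covers the correction alone and says nothing of how accurate either reaction energy is. For this step the coarser estimate is -40.7 kcal/mol, the computed value -40.3 kcal/mol: 0.4 kcal/mol away, inside the coarser rule's margin of 2.0 kcal/mol. With the class known, -58.8 kcal/mol plus 19.2 kcal/mol comes to -39.6 kcal/mol, which leaves 0.7 kcal/mol to the computed -40.3 kcal/mol, inside the class's margin of 1.3 kcal/mol; the nearer estimate is the coarser one.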